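In `[CH:4]#[N+:6][NH-:2].COC[CH:1]=[CH2:5]>>COC[C@H:1]1[CH:4]=[N:6][NH:2][CH2:5]1` the bonds to be made are C4-C1 and N2-C5, and no bond has to be broken outright.

As drawn, from left to right, this step is a 1,3-dipolar cycloaddition of a nitrile imine to an alkene.

What does the nitrile imine bring? In `[CH:4]#[N+:6][NH-:2]` three heavy atoms form a chain. C4 carries one hydrogen and a triple bond to N6. N6 bears a formal positive charge and a single bond to N2, and N2 bears a formal negative charge and one hydrogen. The two ends of the chain, C4 and N2, are the atoms that take up a new bond; N6 takes none.

What does the alkene bring? In `COC[CH:1]=[CH2:5]` a double bond joins C1 and C5. C5 is a methylene end with two hydrogens. C1 carries one hydrogen and the methoxymethyl group, whose atoms stand outside the change.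

Which atom meets which? C4 joins C1, the alkene carbon with the substituent, and N2 joins C5, the methylene end.

What becomes of the bonds already there? C4-N6 drops to a double bond, and C1-C5 drops to a single bond. N6 and N2 are joined by a single bond as drawn on both sides. At the saddle point the reacting atoms form a ring of five atoms.

What is new in the product `COC[C@H:1]1[CH:4]=[N:6][NH:2][CH2:5]1`? A five-membered ring closes, and both formal charges are gone. C4 now bears one hydrogen and its double bond to N6, N2 its hydrogen, and C5 two hydrogens. C1 is a stereocentre, drawn with one configuration, and bears one hydrogen and the methoxymethyl group.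

Geometries from B3LYP-D3(BJ)/def2-SVP; on them electronic energies in the gas phase, barriers from the separated molecules.

Between M06-2X/def2-TZVP and ωB97M-V/def2-TZVP this step's barrier moves by -1.1 kcal/mol: from 7.8 kcal/mol to 6.7 kcal/mol. Of its class 173 steps are computed alike: for them that move has a median of -1.2 kcal/mol, and eight of ten lie between -1.7 kcal/mol and -0.7 kcal/mol: this step lies inside that span. In eight of ten or more of these steps the class's median, added to the barrier at M06-2X/def2-TZVP, gave the barrier at ωB97M-V/def2-TZVP to within 0.5 kcal/mol: on a next step of the class computed alike allow for that much. On this step itself 7.8 kcal/mol with the median added gives 6.6 kcal/mol, 0.1 kcal/mol from the 6.7 kcal/mol at ωB97M-V/def2-TZVP: within that allowance.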